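`COC(OC)[C:4]([O:3][CH2:9][C:8]#[CH:6])=[CH2:5]`

Two bonds concern you in this step, C5-C6, which has to be made, and O3-C9, which has to be broken, and you find both in the reaction as drawn: `COC(OC)[C:4]([O:3][CH2:9][C:8]#[CH:6])=[CH2:5]>>COC(OC)[C:4](=[O:3])[CH2:5][CH:6]=[C:8]=[CH2:9]`. The step drawn here, read from left to right, is a propargyl Claisen-type [3,3]-sigmatropic rearrangement to an allene.

What is the reactant? It is an ether: O3 joins C4, an alkene carbon, to C9, the methylene carbon of a propargyl arm. C4 carries a dimethoxymethyl group and is double-bonded to C5, a methylene end. Along the arm, C9 is bonded to C8, and C8 is triple-bonded to C6, which bears one hydrogen. And the product? It is a ketone, with O3 as the carbonyl oxygen on C4. C5 links C4 to C6, while C6, C8 and C9 make up the allene, with C9 as its methylene end. What happens to the bonds in between? C4-O3 rises to a double bond and C5-C4 drops to a single bond. C9-C8 rises to a double bond, and C8-C6, triple in the reactant, is a double bond in the product. Now count from C5 through C4, O3, C9 and C8 to C6: at the transition state, these six atoms form a ring.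

Reaction energies are differences between the reactant and the product, each at its lowest located minimum; the two levels differ in how the energy is computed, not in the structures: the geometries are those of B3LYP-D3(BJ)/def2-SVP; electronic energies in the gas phase are used throughout. The reaction energy of this step is -22.4 kcal/mol at M06-2X/def2-TZVP, -25.5 kcal/mol at ωB97M-V/def2-TZVP: the reaction energy shifts by -3.1 kcal/mol. In this class, with 197 steps counted, the same change of level shifts the reaction energy by -3.1 kcal/mol in the median, by -3.8 kcal/mol to -2.7 kcal/mol in eight of ten; among those counted, this step lies inside that span. On a further step of the class, take 3.1 kcal/mol off its reaction energy at M06-2X/def2-TZVP to estimate the one at ωB97M-V/def2-TZVP, allowing 0.7 kcal/mol, as far as that span reaches from the median; that margin is on the change of level alone. On this step -22.4 kcal/mol less 3.1 kcal/mol gives -25.5 kcal/mol, which is the value computed at ωB97M-V/def2-TZVP to the tenth.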